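`CS[C:2](=[S:1])[O:7][C@@H:8](C#N)[CH2:3]C(F)(F)F`

Six atoms make up the ring in which the bonds change: S1, C2, O7, C8, C3 and H3. Walk round it once and every link counts: S1 to C2, C2 to O7, O7 to C8, C8 to C3, C3 to H3, and then H3 across to S1, the one link that the starting material lacks. The reaction as drawn runs `CS[C:2](=[S:1])[O:7][C@@H:8](C#N)[CH2:3]C(F)(F)F>>CS[C:2]([SH:1])=[O:7].N#C/[CH:8]=[CH:3]/C(F)(F)F`. As drawn, from left to right, this step is a Chugaev elimination.

Start with the left side, `CS[C:2](=[S:1])[O:7][C@@H:8](C#N)[CH2:3]C(F)(F)F`. C2 carries the methylthio group, a double bond to S1 and a single bond to O7. O7 is joined to C8, a stereocentre that bears the cyano group. C8 is joined to C3, which bears the trifluoromethyl group and two hydrogens, one of them H3.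

One bond forms, H3-S1, and two break, H3-C3 and C8-O7. In the same step C3-C8 rises to a double bond, O7-C2 rises to a double bond and C2-S1 drops to a single bond. The drawn structures keep C2 bonded to S1 and O7 on both sides, and the double bond at that carbon moves from one to the other. The right side has two molecules: `N#C/[CH:8]=[CH:3]/C(F)(F)F`, which holds C8 and C3 with the cyano and trifluoromethyl groups, and `CS[C:2](=[O:7])[SH:1]`, which holds the former H3 on S1 and keeps the methylthio group on C2.

To put a cost on this step, two conventions come in. What follows is electronic energy at B3LYP-D3(BJ)/def2-SVP in the gas phase, with each barrier counted from the minimum at the reactant end of the path, wherever nothing else is named. By bond order is meant the Wiberg bond order in the IAO basis.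

Where on the path does the transition state lie? The transition state lies at 55% of the stretch of the path in which the bonds change. The bonds to look at there are H3-S1, H3-C3 and C8-O7. 55% into the stretch of the path in which the bonds change, the electronic energy at B3LYP-D3(BJ)/def2-SVP in the gas phase stands at 34.8 kcal/mol above the minimum at the reactant end of the path; H3-S1 is 1.78 Å long (bond order 0.33), H3-C3 is 1.24 Å long (0.58), C8-O7 is 2.00 Å long (0.36).

How high is that climb? The calculation gives a barrier of 34.8 kcal/mol above the minimum at the reactant end of the path, in electronic energy at B3LYP-D3(BJ)/def2-SVP in the gas phase. Beside it stands a barrier of 42.4 kcal/mol above the minimum at the reactant end of the path, in electronic energy at ωB97M-V/def2-TZVP//B3LYP-D3(BJ)/def2-SVP in the gas phase.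

How far have the forming and breaking bonds come at the transition state? At the transition state the three forming and breaking bonds stand, on average, at 44% of their change in bond order; under 40% counts as early and over 60% as late, so it is central; the per cent of the stretch measures something else, the place on the way. And how do the two bonds at H3 compare there? H3-C3 and H3-S1 are about equally far along at the transition state. The path runs in one stage.

Now look again at H3-S1, H3-C3 and C8-O7. 98% into the stretch of the path in which the bonds change, the electronic energy at B3LYP-D3(BJ)/def2-SVP in the gas phase stands at 17.1 kcal/mol above the minimum at the reactant end of the path; H3-S1 is 1.35 Å long (bond order 0.91), H3-C3 is 1.97 Å long (0.05), C8-O7 is 2.28 Å long (0.06). The path goes on beyond the point at 98% of that stretch: the energy there is still 16.5 kcal/mol above the minimum at the product end of the path. The calculation puts the whole step at a reaction energy that comes to 0.6 kcal/mol between the minima at the two ends of the path, in electronic energy at B3LYP-D3(BJ)/def2-SVP in the gas phase.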